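`FC(F)(F)/[CH:6]=[CH:8]/[CH:3]=[CH2:2].O=C1OC[CH:9]=[CH:4]1>>O=C1OC[C@@H:9]2[CH2:2][CH:3]=[CH:8][C@H:6](C(F)(F)F)[C@H:4]12` is the trifluoromethyl member, and `C/[CH:6]=[CH:8]/[CH:3]=[CH2:2].O=C1OC[CH:9]=[CH:4]1>>C[C@H:6]1[CH:8]=[CH:3][CH2:2][C@H:9]2COC(=O)[C@@H:4]12` is the methyl member. Taken from left to right as drawn, each of the two reactions is a Diels-Alder reaction.

Both reactions share one partner on the left-hand side: the five-membered lactone ring, whose double bond joins C9 and C4, with C4 attached to the carbonyl carbon and C9 to the ring's methylene carbon. Beside it stands an open-chain diene, its four carbons running C2, C3, C8, C6, with C2 a methylene end. The right-hand side of each reaction holds one molecule, in which a new ring of six carbons, C2, C3, C8, C6, C4 and C9, is fused to the lactone ring, with C9 and C4 shared. C2-C9 forms and C6-C4 forms. Three double bonds are gone: C2-C3 drops to a single bond, C8-C6 drops to a single bond, and C9-C4 drops to a single bond. C3-C8, drawn single on the left-hand side, rises to a double bond. The one group that is changed stands on C6: a trifluoromethyl group in the trifluoromethyl member, a methyl group in the methyl member. On the left-hand side C6 is the diene's other end; on both sides the group sits directly on this atom, one whose bonds change.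

A reaction energy is, for both members, the difference between the separate, relaxed molecules of the two sides, left-hand side subtracted from right-hand side; the structures of reactants and products were optimised once, at B3LYP-D3(BJ)/def2-SVP, and both levels use them; the reaction energies compared are electronic ones, for the gas phase; reaction energies are ranked with their signs, the more negative being the lower, and not ranked at 1.0 kcal/mol or less apart. The reaction energies at B3LYP-D3(BJ)/def2-SVP are -39.9 kcal/mol (the trifluoromethyl member) and -39.6 kcal/mol (the methyl member); the two differ by 0.3 kcal/mol: too close to call. The trifluoromethyl member has a reaction energy of -29.3 kcal/mol at B3LYP-D3(BJ)/def2-TZVP, the methyl member one of -30.6 kcal/mol: a difference of 1.3 kcal/mol, and the methyl member lies lower. The difference, the methyl member's reaction energy less the trifluoromethyl member's, is what a formal exchange would cost or give: the methyl member's reaction forwards together with the trifluoromethyl member's backwards. The trifluoromethyl member's reaction energy shifts by +10.6 kcal/mol between B3LYP-D3(BJ)/def2-SVP and B3LYP-D3(BJ)/def2-TZVP; the methyl member's shifts by +9.0 kcal/mol; the difference was +0.3 kcal/mol and becomes -1.3 kcal/mol: a change of 1.6 kcal/mol. The count for this class covers 3,580 pairs built from 3,825 reactions: a pair's difference changes by a median of 0.4 kcal/mol, against 7.7 kcal/mol for a reaction energy alone, both as sizes; in eight pairs out of ten the change is 0.9 kcal/mol or less; ranking is possible at B3LYP-D3(BJ)/def2-SVP for 2,304 pairs: at B3LYP-D3(BJ)/def2-TZVP the ranking comes out the same in 2,049, opposite in 27, too close to call in 228; the pairs counted for the class include this pair. In the case of one more pair from this class, take the difference at B3LYP-D3(BJ)/def2-TZVP to be its value at B3LYP-D3(BJ)/def2-SVP: within 0.9 kcal/mol of that value eight times out of ten; of the 2,304 ranked pairs the ranking survives in 2,049; a difference changes by 0.4 kcal/mol in the median, a reaction energy on its own shifts by 7.7 kcal/mol: at least twice as much; the accuracy of either level is not what these counts test. In this pair the difference changes by 1.6 kcal/mol, outside the rule's 0.9 kcal/mol; no ranking can be given at B3LYP-D3(BJ)/def2-SVP; at B3LYP-D3(BJ)/def2-TZVP the methyl member is the lower.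

How often such an estimate holds was counted on some computed cases of the class; for further cases it may hold less often.

With the geometries unchanged, a better level, ωB97M-V/def2-TZVP, gives reaction energies of -39.3 kcal/mol for the trifluoromethyl member and -39.8 kcal/mol for the methyl member.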